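In the reaction `C/[N+:9]([CH2-:8])=[CH:6]/C.C[C:4](C)=[CH:1]OC(F)(F)F>>C[N:9]1[CH2:8][C:4](C)(C)[C@H:1](OC(F)(F)F)[C@@H:6]1C`, one partner has N9 at its centre, with a methyl group and the formal positive charge. N9 is bonded to C8, a methylene end with the formal negative charge, and doubly bonded to C6, which bears a methyl group and a hydrogen. On the other partner, C4 carries two methyl groups and is doubly bonded to C1, which bears a hydrogen and the trifluoromethoxy group, attached through its oxygen. As drawn, from left to right, this step is a 1,3-dipolar cycloaddition of an azomethine ylide to an alkene.

The drawing shows two bonds forming, C6-C1 and C8-C4, and a five-membered ring closes through N9. C6-N9 drops to a single bond, and C1-C4 drops to a single bond. In the drawn product, the methyl-bearing C6 stands next to the oxygen-bearing C1, and the methylene carbon C8 stands next to C4 with its two methyl groups. N9 keeps its methyl group and carries no formal charge. The calculation follows the exo transition state, with the trifluoromethoxy group as the reference group.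

The drawing leaves three things open: where the transition state lies on the path, how high it stands, and how far the forming bonds have come there. For the numbers that answer these, unless the sentence names something else, read every energy as electronic energy at B3LYP-D3(BJ)/def2-SVP in the gas phase and every barrier as measured from the complex of the two partners. Bond orders are Wiberg bond orders in the IAO basis.

Where does the transition state lie? The transition state lies at 38% of the stretch of the path in which the bonds change. The atoms to look at there are C6 and C1 on one side and C8 and C4 on the other. Once 38% of the stretch of the path in which the bonds change lies behind, the electronic energy at B3LYP-D3(BJ)/def2-SVP in the gas phase has come to 8.5 kcal/mol above the complex of the two partners; C6-C1 measures 2.51 Å (bond order 0.25), C8-C4 measures 2.39 Å (0.28).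

How high is the barrier? The calculation gives an 8.5 kcal/mol barrier in electronic energy above the complex of the two partners at B3LYP-D3(BJ)/def2-SVP in the gas phase. Beside it stands a 10.9 kcal/mol barrier in electronic energy above the complex of the two partners at ωB97M-V/def2-TZVP//B3LYP-D3(BJ)/def2-SVP in the gas phase.

How far have the forming bonds come at this point? At the transition state the two forming bonds stand, on average, at 27% of their change in bond order; under 40% counts as early and over 60% as late, so it is early; the per cent of the stretch measures something else, the place on the way. The path runs in one stage.

The bonds to read next are again C6-C1 and C8-C4. Once 76% of the stretch of the path in which the bonds change lies behind, the electronic energy at B3LYP-D3(BJ)/def2-SVP in the gas phase has come to 13.9 kcal/mol below the complex of the two partners; C6-C1 measures 2.06 Å (bond order 0.72), C8-C4 measures 1.90 Å (0.79). The path goes on beyond the point at 76% of that stretch: the energy there is still 39.5 kcal/mol above the minimum at the product end of the path. The computed figure for the whole step is a -53.4 kcal/mol reaction energy in electronic energy between the minima at the two ends of the path at B3LYP-D3(BJ)/def2-SVP in the gas phase.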